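Notes to self, one group swapped. Start from the drawing: `C1CC1[N+:8](=[CH2:3])[O-:9].C[C:7](C)=[CH:2][N+](=O)[O-]>>C[C:7]1(C)[CH2:3][N:8](C2CC2)[O:9][C@H:2]1[N+](=O)[O-]`. The nitrone `[CH2:3]=[N+:8]([O-:9])C1CC1` has C3 as its methylene end and O9 as its oxygen, and N8 between them carries a cyclopropyl ring. In the nitro member the alkene is `C[C:7](C)=[CH:2][N+](=O)[O-]`: C7 bears two methyl groups, and C2 bears one hydrogen and the nitro group. In the trifluoromethyl member the alkene is `C[C:7](C)=[CH:2]C(F)(F)F`, with a trifluoromethyl group on C2 and everything else unchanged. C3-C7 forms and O9-C2 forms, and the new ring has five atoms: C2, C7, C3, N8 and O9. The varied group therefore sits directly on an atom that gains a bond.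

The forecaster reasoned that the nitro group would conjugate with the double bond and pull the alkene's empty orbital down sharply. It reasoned that the trifluoromethyl group would have no conjugating orbital and would lower that orbital much less. The forecaster expected the nitro member to have the lower barrier, and it guessed a size for the gap.

Unless something else is named, barriers are counted from the separated molecules and given in electronic energy, in the gas phase, at ωB97M-V/def2-TZVP//B3LYP-D3(BJ)/def2-SVP. On which member comes out below, the blind forecast that the nitro member would have the lower barrier holds: the barrier in electronic energy above the separated molecules at ωB97M-V/def2-TZVP//B3LYP-D3(BJ)/def2-SVP in the gas phase for the nitro member, 13.3 kcal/mol, is lower than that for the trifluoromethyl member, 15.0 kcal/mol. Now the size: the blind forecast of 5.0 kcal/mol for the gap by which the nitro member would lie below the other, both barriers taken in electronic energy above the separated molecules at ωB97M-V/def2-TZVP//B3LYP-D3(BJ)/def2-SVP in the gas phase, came out 3.3 kcal/mol too large. Going from the trifluoromethyl group to the nitro group on C2, the barrier in electronic energy above the separated molecules at ωB97M-V/def2-TZVP//B3LYP-D3(BJ)/def2-SVP in the gas phase of the nitro member lies 1.7 kcal/mol below that of the trifluoromethyl member.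

On to the transition states. The varied group stands on C2. The next bond to look at is O9-C2. O9-C2 at the transition state of the trifluoromethyl member, 2.13 Å, is shorter than that bond at the transition state of the nitro member, 2.32 Å. The other new bond, C3-C7, ends at the neighbour of C2. C3-C7 at the transition state of the trifluoromethyl member, 2.05 Å, is longer than that bond at the transition state of the nitro member, 1.96 Å.

How far have the two bonds come? The bond orders are of Wiberg's kind, in the IAO basis, at B3LYP-D3(BJ)/def2-SVP. The mean share of their change in bond order that the two forming bonds have made at the transition state of the trifluoromethyl member, 42%, and that at the transition state of the nitro member, 38%, are about the same. How evenly are they changing? The synchronicity at the transition state of the trifluoromethyl member, 0.85, is larger than that at the transition state of the nitro member, 0.62. Inside the nitro member, at the transition state of the nitro member, C3-C7 is further along than O9-C2. As for position on the path, the transition state of the nitro member is early, and the transition state of the trifluoromethyl member is central.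

Where the step ends: the reaction energy in electronic energy between the separate, relaxed molecules of the two sides at ωB97M-V/def2-TZVP//B3LYP-D3(BJ)/def2-SVP in the gas phase for the nitro member, -38.7 kcal/mol, is lower than that for the trifluoromethyl member, -33.1 kcal/mol. A second pair of barriers, for comparison with the first: the barrier in electronic energy above the separated molecules at B3LYP-D3(BJ)/def2-SVP in the gas phase for the nitro member, 6.8 kcal/mol, is lower than that for the trifluoromethyl member, 9.0 kcal/mol.

Does the C3-C7 distance at the transition state go along with the barrier here?

In this pair the lower barrier in electronic energy above the separated molecules at ωB97M-V/def2-TZVP//B3LYP-D3(BJ)/def2-SVP in the gas phase goes with the shorter C3-C7 distance at the transition state.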